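`[CH2:1]=[N+:2]=[N-:9].CC(=O)O[CH:3]=[C:5](C)C`

Start with what stays the same in both reactions. The same molecule, `[CH2:1]=[N+:2]=[N-:9]`, meets a carbon-carbon double bond whose C5 end carries two methyl groups. You can see the whole event in the acetoxy member: `[CH2:1]=[N+:2]=[N-:9].CC(=O)O[CH:3]=[C:5](C)C>>CC(=O)O[C@@H:3]1[N:9]=[N:2][CH2:1][C:5]1(C)C`. Read the labels. C1 bonds to C5 and N9 bonds to C3, so two new bonds form and a ring of five atoms closes. C5-C3 drops to a single bond, and so does C1-N2.

What is changed, then? Only the group on C3. In the acetoxy member, C3 carries the oxygen of the acetoxy group. In the methoxycarbonyl member, `COC(=O)[CH:3]=[C:5](C)C`, C3 carries the carbonyl carbon of the ester group. The change therefore sits directly on an atom of the new bond N9-C3. What does this one swap do to the barrier? What do you find at C3, at C5 and at N9 when the two transition states stand side by side?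

Take the barrier. For all the energies here, barriers are counted from the separated molecules; unless something else is named they are given in electronic energy, in the gas phase, at ωB97M-V/def2-TZVP//B3LYP-D3(BJ)/def2-SVP. In the calculation, from the methoxycarbonyl member to the acetoxy member the barrier in electronic energy above the separated molecules at ωB97M-V/def2-TZVP//B3LYP-D3(BJ)/def2-SVP in the gas phase goes up by 5.9 kcal/mol, from 15.3 kcal/mol to 21.2 kcal/mol.

Now open up the transition states. For what comes next, charges are IAO charges and bond orders are Wiberg bond orders in the IAO basis, at B3LYP-D3(BJ)/def2-SVP. Of the pair as a whole, the transition state is early in both members, and the two members are about the same in the mean share of their change in bond order that the two forming bonds have made and the charge on C1, all at the transition state. Spend your attention on what differs. The group stands on C3. The bond to ask about now is N9-C3. How far has it come in the methoxycarbonyl member? C1-C5 is further along than N9-C3 at the transition state of the methoxycarbonyl member. And how evenly do the bonds change in each member? The synchronicity at the transition state of the methoxycarbonyl member, 0.73, is smaller than that at the transition state of the acetoxy member, 0.91.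

What about the charges? At C3 itself, the charge on C3 at the transition state of the methoxycarbonyl member, -0.26 e, is more negative than that at the transition state of the acetoxy member, -0.01 e. Move to C5, the other end of the old double bond, and the charge on C5 at the transition state of the acetoxy member, 0.00 e, is more negative than that at the transition state of the methoxycarbonyl member, 0.06 e.

Where does each step end? The acetoxy product is `CC(=O)O[C@@H]1N=NCC1(C)C`, and the methoxycarbonyl product is `COC(=O)[C@H]1N=NCC1(C)C`. For these two ring closures, the calculation finds that the reaction energy in electronic energy between the separate, relaxed molecules of the two sides at ωB97M-V/def2-TZVP//B3LYP-D3(BJ)/def2-SVP in the gas phase for the acetoxy member, -37.5 kcal/mol, is lower than that for the methoxycarbonyl member, -33.2 kcal/mol.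

That leaves N9, the atom that bonds to C3, where the charge on N9 at the transition state of the acetoxy member, -0.10 e, is more negative than that at the transition state of the methoxycarbonyl member, -0.06 e. Does the barrier go along with the charge on N9 in this pair?

In this pair the lower barrier in electronic energy above the separated molecules at ωB97M-V/def2-TZVP//B3LYP-D3(BJ)/def2-SVP in the gas phase goes with the less negative charge on N9 at the transition state.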